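Bonds to make and break in `C[C:3](=O)[C@:8]1(C)[CH:2]=[CH:9][C:7](C=O)=[CH:4]1>>C[C:3](=O)[C@H:2]1[C:8](C)=[CH:4][C:7](C=O)=[CH:9]1`: C3-C2 forms and C3-C8 breaks. The step drawn here, read from left to right, is a [1,5]-sigmatropic shift of an acyl group around a cyclopentadiene ring.

The reactant has a five-membered carbon ring, and going round it the atoms run C8, C2, C9, C7, C4 and back to C8. C8 is the one saturated ring atom. It bears a methyl group and an acetyl group, and the acetyl group is tied to the ring through its carbonyl carbon, C3. The other four ring atoms all carry double bonds: C2-C9 is one ring double bond and C7-C4 is the other, with the single bond C9-C7 between them. C2, C9 and C4 each carry one hydrogen. C7 carries a formyl group, drawn unchanged on both sides of the arrow. C8 has two ring neighbours, C2 and C4, and C2 is the one that receives C3. The acetyl group stays whole: C3 keeps its oxygen and its methyl group and exchanges one ring partner for another. Four ring bonds change order as well. C2-C9 drops to a single bond and C7-C4 drops to a single bond. C8-C4 rises to a double bond and C9-C7 rises to a double bond. In the product the saturated ring atom is C2, which now bears the acetyl group and one hydrogen, and C8, with its methyl group, is part of a ring double bond. C8 is drawn as a stereocentre in the reactant, and C2 is one in the product.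

Both barriers are electronic energies in the gas phase, counted from the reactant at its lowest located minimum, on geometries from B3LYP-D3(BJ)/def2-SVP. The barrier of this step: 18.7 kcal/mol at B3LYP-D3(BJ)/def2-SVP; 19.1 kcal/mol at B3LYP-D3(BJ)/def2-TZVP; the move, +0.4 kcal/mol. The class's own record, 136 steps computed alike: a median move of +0.3 kcal/mol, eight of ten from -0.4 kcal/mol to +0.8 kcal/mol: this step lies inside that span. Between B3LYP-D3(BJ)/def2-SVP and B3LYP-D3(BJ)/def2-TZVP the class's median move is small, +0.3 kcal/mol: on a next step of this class computed alike it is the allowance that counts: 0.7 kcal/mol around the barrier at B3LYP-D3(BJ)/def2-SVP with the median added, as in eight of ten or more of these steps. For this step the sum is 19.0 kcal/mol and the barrier at B3LYP-D3(BJ)/def2-TZVP 19.1 kcal/mol: 0.1 kcal/mol apart, within the allowance; without the median added the miss is 0.4 kcal/mol; this step is itself among the 136 steps counted.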